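`CC[C:9](C)=[C:6]=O.Fc1cc(F)cc([CH:5]=[O:3])c1>>CC[C@@:9]1(C)[C:6](=O)[O:3][C@H:5]1c1cc(F)cc(F)c1`

`CC[C:9](C)=[C:6]=O.FC(F)[CH:5]=[O:3]>>CC[C@@:9]1(C)[C:6](=O)[O:3][C@H:5]1C(F)F`

The two reactions drawn here belong to one class: read from left to right, each is a [2+2] cycloaddition of a ketene with a carbonyl compound to a beta-lactone.

The single change between the two reactions is the group on C5: the 3,5-difluorophenyl member carries a benzene ring there, with fluorine on both meta positions, and the difluoromethyl member carries a carbon bearing two fluorines and one hydrogen. C5 is the aldehyde carbon, so the changed group sits directly on an atom that gains a bond. In each aldehyde, C5 is doubly bonded to O3 and carries one hydrogen. The other partner is the same ketene in both members. Its central carbon, C6, is doubly bonded to its own oxygen and to C9, and C9 bears one ethyl and one methyl group. Two bonds form: C9-C5 joins the substituted end of the ketene to the aldehyde carbon, and C6-O3 joins the central carbon of the ketene to the aldehyde oxygen. C9-C6 drops to a single bond, and C5-O3 drops to a single bond. No atom leaves either molecule. Each product is a beta-lactone, a four-membered ring of three carbons and one oxygen. Its ring runs C9, C6, O3, C5, and C6 keeps its oxygen as the lactone carbonyl group. C9 retains the ethyl and methyl groups, C5 retains its hydrogen and the changed group, and both are drawn as stereocentres.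

Both members' barriers are counted from the separated molecules; the barriers are given at B3LYP-D3(BJ)/def2-SVP, in the gas phase, all of them; gaps of 1.0 kcal/mol or less are left uncalled; one set of geometries, from B3LYP-D3(BJ)/def2-SVP, serves both kinds of energy, and the harmonic frequencies come from there too; a free energy here means 298.15 K and an ideal gas at 1 atm for every molecule; two freely moving molecules have become one body at the saddle point, which trades translation and rotation for vibration, and the free energy counts this trade where the electronic energy does not.

In electronic energy the calculation gives 20.0 kcal/mol for the 3,5-difluorophenyl member and 18.3 kcal/mol for the difluoromethyl member; the gap is 1.7 kcal/mol, and the lower barrier is the difluoromethyl member's.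

For the 3,5-difluorophenyl member the barrier in free energy is 34.2 kcal/mol, for the difluoromethyl member it is 33.2 kcal/mol; with 1.0 kcal/mol between the two, the barriers are too close to call.

From electronic energy to free energy the 3,5-difluorophenyl member's barrier moves by +14.2 kcal/mol and the difluoromethyl member's by +14.9 kcal/mol; the difluoromethyl member's barrier less the 3,5-difluorophenyl member's makes a gap of -1.7 kcal/mol before the change and of -1.0 kcal/mol after, a move of 0.7 kcal/mol.

With 461 pairs of 357 reactions of this class counted, 14.1 kcal/mol is the median size of a barrier's move and 0.3 kcal/mol that of a gap's; eight of ten gaps move by 0.8 kcal/mol or less; among the 338 pairs with a called gap in electronic energy the order is the same in free energy for 325, the other way round for none and too close to call for 13; this pair is among those counted.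

Where a further pair of the class comes in, the gap in electronic energy stands for the gap in free energy, give or take 0.8 kcal/mol in eight cases of ten; against a gap's 0.3 kcal/mol, a barrier's own median move is 14.1 kcal/mol: twice as much or more; what is counted is what the change of the kind of energy does to a pair's gap, not the error of the harmonic treatment.

With 0.7 kcal/mol, the move of this pair's gap lies within the allowance of 0.8 kcal/mol; the order of the two is called in electronic energy and too close to call in free energy.

How often such an estimate holds was counted on some computed cases of the class; for further cases it may hold less often.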